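Two new carbon-carbon bonds have to be made in `C[C:6](C)=[C:1]=O.C[C:7]#[CH:3]>>C[C:6]1(C)[C:1](=O)[C:7](C)=[CH:3]1`: C6-C3 and C1-C7. In the same step C6-C1 drops to a single bond, and C7-C3, drawn triple in the reactant, is drawn double in the product. Nothing in the drawing is cut outright, so both molecules stay whole and join. C1 keeps its oxygen as a ketone carbonyl, and C6 keeps its two methyl groups; C7 carries the methyl group of the alkyne, and C3 its hydrogen. Read around the product, C6, C1, C7 and C3 make a ring of four carbon atoms. As drawn, from left to right, this step is a [2+2] cycloaddition of a ketene with an alkyne to a cyclobutenone.

The saddle point of this step and the minima on both sides were optimised at B3LYP-D3(BJ)/def2-SVP, and every other level in this account is a single point on those structures. What remains open is numerical. How high does the saddle point stand at the level of the optimisation? What does each single point give for the same saddle point? What becomes of the reaction energy from level to level? How large is each shift against the level of the optimisation, and in which direction does it go?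

For the energies that now enter, unless something else is named, an energy here is an electronic energy at B3LYP-D3(BJ)/def2-SVP in the gas phase, and a barrier is counted from the separated molecules. The optimised saddle point carries a 22.9 kcal/mol barrier in electronic energy above the separated molecules at B3LYP-D3(BJ)/def2-SVP in the gas phase. Among the single points, the calculation yields a 27.0 kcal/mol barrier in electronic energy above the separated molecules at B3LYP/6-31G(d)//B3LYP-D3(BJ)/def2-SVP in the gas phase. The second single point gives a 25.8 kcal/mol barrier in electronic energy above the separated molecules at B3LYP-D3(BJ)/def2-TZVP//B3LYP-D3(BJ)/def2-SVP in the gas phase. Under a differently named level, the same structures carry a 28.9 kcal/mol barrier in electronic energy above the separated molecules at M06-2X/6-311+G(d,p)//B3LYP-D3(BJ)/def2-SVP in the gas phase. The fourth single point brings a 29.2 kcal/mol barrier in electronic energy above the separated molecules at ωB97X-D/def2-TZVP//B3LYP-D3(BJ)/def2-SVP in the gas phase.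

The other end of the path is the ring `CC1=CC(C)(C)C1=O`, and the same levels can be put to it. Its formation from `CC(C)=C=O` and `C#CC` comes with a -44.7 kcal/mol reaction energy in electronic energy between the separate, relaxed molecules of the two sides at B3LYP-D3(BJ)/def2-SVP in the gas phase. The single points on those minima begin with a -41.0 kcal/mol reaction energy in electronic energy between the separate, relaxed molecules of the two sides at B3LYP/6-31G(d)//B3LYP-D3(BJ)/def2-SVP in the gas phase. The second gives a -37.8 kcal/mol reaction energy in electronic energy between the separate, relaxed molecules of the two sides at B3LYP-D3(BJ)/def2-TZVP//B3LYP-D3(BJ)/def2-SVP in the gas phase. The third brings a -40.8 kcal/mol reaction energy in electronic energy between the separate, relaxed molecules of the two sides at M06-2X/6-311+G(d,p)//B3LYP-D3(BJ)/def2-SVP in the gas phase. The fourth comes to a -43.8 kcal/mol reaction energy in electronic energy between the separate, relaxed molecules of the two sides at ωB97X-D/def2-TZVP//B3LYP-D3(BJ)/def2-SVP in the gas phase.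

Now the shifts of the barrier against the level of the optimisation, taken in the same order of levels. For the opening single point, in electronic energy in the gas phase, the change from B3LYP-D3(BJ)/def2-SVP to B3LYP/6-31G(d)//B3LYP-D3(BJ)/def2-SVP raises the barrier, counted from the separated molecules, by 4.1 kcal/mol. Next in line, in electronic energy in the gas phase, the change from B3LYP-D3(BJ)/def2-SVP to B3LYP-D3(BJ)/def2-TZVP//B3LYP-D3(BJ)/def2-SVP raises the barrier, counted from the separated molecules, by 2.9 kcal/mol. For the third single point, in electronic energy in the gas phase, the change from B3LYP-D3(BJ)/def2-SVP to M06-2X/6-311+G(d,p)//B3LYP-D3(BJ)/def2-SVP raises the barrier, counted from the separated molecules, by 6.0 kcal/mol. And for the fourth, in electronic energy in the gas phase, the change from B3LYP-D3(BJ)/def2-SVP to ωB97X-D/def2-TZVP//B3LYP-D3(BJ)/def2-SVP raises the barrier, counted from the separated molecules, by 6.3 kcal/mol.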